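On the left of `[H]/[N:5]=[CH:7]\CN.[OH:9][CH2:1][CH3:4]>>[O:9]=[CH2:1].NC[CH:7]([NH2:5])[CH3:4]` stand an imine and ethanol, both neutral as drawn. An aminomethyl group and a hydrogen sit on the imine carbon C7, and a hydrogen sits on the imine nitrogen N5. In ethanol, the oxygen O9 bears the hydroxyl hydrogen H9 and is joined to the methylene carbon C1, which bears two hydrogens and the methyl carbon C4. These two molecules are the partners of one reaction step. By its class are meant the steps of two public data sets, computed anew, that share its pattern of bonds formed, broken and changed in order between the same elements.

Which bonds form? The bond C4-C7 forms between the methyl carbon of ethanol and the imine carbon. The bond H9-N5 forms between the hydroxyl hydrogen of ethanol and the imine nitrogen.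

Which bonds break? Both lie in ethanol. The bond C1-C4 breaks, and the methyl group parts from the methylene carbon. The bond O9-H9 breaks, and the oxygen gives up its hydrogen.

What becomes of the two bonds that remain between the same atoms? C1-O9 rises to a double bond. C7-N5 drops to a single bond. The aminomethyl group on C7 takes part in none of these changes, and its amino group stays as drawn.

Where do the reacting atoms stand at the saddle point? They form a ring of six atoms, running from C1 through C4, C7, N5, H9 and O9 back to C1.

What is new in the products? One product is formaldehyde, in which C1 keeps its two hydrogens and now carries a double bond to O9. The other is a diamine, in which C7 now bears a methyl group and an amino group built on N5 and H9, beside its hydrogen and the aminomethyl group.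

Gas phase, electronic energies, barriers from the separated molecules; the geometries come from B3LYP-D3(BJ)/def2-SVP. This step's barrier reads 65.7 kcal/mol at M06-2X/def2-TZVP and 65.8 kcal/mol at ωB97M-V/def2-TZVP, a move by +0.1 kcal/mol. Its class, 130 steps computed alike, has a median of +0.6 kcal/mol for that change, with eight of ten from -0.6 kcal/mol to +1.4 kcal/mol: this step lies inside that span. For a next step of this class computed alike: add the class's median to the barrier at M06-2X/def2-TZVP and allow for 1.2 kcal/mol: in eight of ten or more of these steps the sum lay that near the barrier at ωB97M-V/def2-TZVP. This step's own sum, 66.3 kcal/mol, misses its barrier at ωB97M-V/def2-TZVP by 0.5 kcal/mol: within the allowance; with nothing added the two barriers lie 0.1 kcal/mol apart; this step is one of the 130 steps counted.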